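`CC(=O)N(C)c1cn[c:1]([N:4]=[N+:9]=[N-:8])[n:2]c1`

Start with the drawing. C1 is a carbon of a pyrimidine ring and carries the azide chain, bonded through N4, then N9, with N8 at the end. C1 has two ring nitrogens as neighbours, the labelled N2 and an unlabelled one. Opposite C1 in the ring stands a carbon bearing an amide nitrogen, and that nitrogen has a methyl and an acetyl group on it. The reaction as drawn: `CC(=O)N(C)c1cn[c:1]([N:4]=[N+:9]=[N-:8])[n:2]c1>>CC(=O)N(C)c1cn[c:1]2[n:4][n:9][n:8][n:2]2c1`. As drawn, from left to right, this step is an azide-tetrazole ring closure. In the reactant the formal charges are plus on N9 and minus on N8, and the product is drawn with none. The one new bond is N2-N8: the end of the azide chain closes onto the ring nitrogen. N2 then has three bonds to heavy atoms, to C1, to N8 and to its ring carbon. C1-N4 gains double-bond character. The product has a new five-membered ring made of C1, N4, N9, N8 and N2. This ring shares C1 and N2 with the six-membered ring. The level is B3LYP-D3(BJ)/def2-SVP throughout, and the kind of energy is electronic; as its zero a barrier has the reactant at its lowest located minimum; the geometries are those optimised in the gas phase, and a solvent model enters by single-point energies on them. This step's barrier stands at 24.7 kcal/mol in the gas phase and at 23.8 kcal/mol in a conductor-like polarizable continuum model of toluene; the shift with the change of medium is -0.9 kcal/mol. Looking at all 414 counted steps of this class, a median shift of -0.6 kcal/mol is found, and a span of -0.9 kcal/mol to -0.2 kcal/mol for eight of ten; this step, itself counted, lies at the lower edge of that span. For a further step that belongs to this class, the barrier in the conductor-like model of toluene is estimated as the one in the gas phase less 0.6 kcal/mol; that estimate has a margin of 0.4 kcal/mol, the farthest that the span runs from its median; the margin tells how well the one medium's barrier can stand in for the other's, nothing on the continuum model's accuracy; the margin of this class is larger than half of its median shift (0.4 kcal/mol against 0.6 kcal/mol): in eight of ten counted steps the barrier shifts the same way, by -0.9 kcal/mol at one end and -0.2 kcal/mol at the other. On the present step 24.7 kcal/mol less 0.6 kcal/mol comes out at 24.1 kcal/mol; the calculation in the conductor-like model of toluene gives 23.8 kcal/mol, a distance of 0.3 kcal/mol, inside the margin; with nothing taken off the gap would be 0.9 kcal/mol.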